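Two new bonds have to be made in `C1CC1[N+:4](=[CH2:5])[O-:7].N#C/[CH:3]=[CH:1]\C#N>>N#C[C@@H:3]1[CH2:5][N:4](C2CC2)[O:7][C@@H:1]1C#N`: C5-C3 and O7-C1. Along the way, C5-N4 drops to a single bond and C3-C1 drops to a single bond. On the left, C5 is the methylene end of `[CH2:5]=[N+:4]([O-:7])C1CC1`, N4 carries the formal plus charge and a three-membered carbon ring, and O7 carries the formal minus charge. In `N#C/[CH:3]=[CH:1]\C#N`, C1 and C3 each hold one cyano group. The new bonds close a ring of five atoms in the drawn product: C1, C3, C5, N4 and O7.

As drawn, from left to right, this step is a 1,3-dipolar cycloaddition of a nitrone to an alkene.

The saddle point was located at B3LYP-D3(BJ)/def2-SVP in the gas phase, and the minima on both sides were optimised there as well. At that saddle point the reacting atoms form a ring of five atoms, and the arrangement is exo. Every other level here is a single point on those geometries. For someone planning this reaction, the open questions are plain. How high is the barrier? What does each other level give for it? And how far does each of those numbers stand from the value at the geometry's own level?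

Unless something else is named, barriers are counted from the separated molecules and given in electronic energy, in the gas phase, at B3LYP-D3(BJ)/def2-SVP. The two reactants face a barrier of 3.9 kcal/mol at B3LYP-D3(BJ)/def2-SVP in the gas phase, in electronic energy, above the separated molecules. On those geometries, another basis set brings a barrier of 3.3 kcal/mol at B3LYP-D3(BJ)/6-31G(d)//B3LYP-D3(BJ)/def2-SVP in the gas phase, in electronic energy, above the separated molecules. On the same geometries, a new functional and a new basis set bring a barrier of 7.7 kcal/mol at ωB97X-D/6-311+G(d,p)//B3LYP-D3(BJ)/def2-SVP in the gas phase, in electronic energy, above the separated molecules.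

What about the whole step, from the two reactants to `N#C[C@@H]1CN(C2CC2)O[C@@H]1C#N`? The calculation finds a reaction energy of -25.1 kcal/mol at B3LYP-D3(BJ)/def2-SVP in the gas phase, in electronic energy, between the separate, relaxed molecules of the two sides. On those geometries, another basis set yields a reaction energy of -27.0 kcal/mol at B3LYP-D3(BJ)/6-31G(d)//B3LYP-D3(BJ)/def2-SVP in the gas phase, in electronic energy, between the separate, relaxed molecules of the two sides. On the same geometries, the remaining level yields a reaction energy of -29.3 kcal/mol at ωB97X-D/6-311+G(d,p)//B3LYP-D3(BJ)/def2-SVP in the gas phase, in electronic energy, between the separate, relaxed molecules of the two sides.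

Now back to the barrier, with each single point set against the geometry's own level. For the change of basis set, in electronic energy in the gas phase, the change from B3LYP-D3(BJ)/def2-SVP to B3LYP-D3(BJ)/6-31G(d)//B3LYP-D3(BJ)/def2-SVP moves the barrier, counted from the separated molecules, by 0.6 kcal/mol: the two values count as about the same. For the other level, in electronic energy in the gas phase, the change from B3LYP-D3(BJ)/def2-SVP to ωB97X-D/6-311+G(d,p)//B3LYP-D3(BJ)/def2-SVP raises the barrier, counted from the separated molecules, by 3.8 kcal/mol.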